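On seeing `[NH2:1]c1[cH:5][nH]cn1` and `[NH3+:1]c1[c-:5][nH]cn1` side by side, the forecaster thought of a hydrogen that moves within one molecule. The drawn structures say as much: H5 sits on the ring carbon C5, the amino nitrogen N1 hangs on the neighbouring ring carbon, and in `c1nc([NH2:1])[cH:5][nH]1>>c1nc([NH3+:1])[c-:5][nH]1` the bond C5-H5 breaks while N1-H5 forms. The product as drawn carries a positive formal charge on N1 and a negative one on C5.

The forecaster reasoned that a product with separated charges and no surroundings to support them should lie high above the neutral starting molecule. From this it inferred that the transition state should look like the product, and it expected a stretched bond from H5 to carbon beside an already short bond from H5 to nitrogen. The forecaster pictured the hydrogen travelling on a bent path through a four-membered arrangement, and it expected poor overlap there to add a cost of its own to the barrier. The forecaster judged that shifts of this type from carbon to nitrogen should carry barriers within a certain range, and it expected the charged destination to push this one toward the top of that range. It would therefore commit to a barrier, to two distances at the saddle point, and to a late position on the path.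

The geometry comes before the energy. In the optimised structures the breaking bond starts as C5-H5 measuring 1.09 Å at the reactant end of the path, and the saddle point has C5-H5 measuring 1.54 Å at the transition state. For this distance, the forecast of 1.40 Å for C5-H5 came out 0.14 Å too short, which counts as a hit. The new bond is found as N1-H5 measuring 1.30 Å, on its way to N1-H5 measuring 1.03 Å at the product end of the path. The blind forecast of 1.30 Å for N1-H5 at the transition state came out exactly right, which counts as a hit.

How far each bond has come is a question for bond orders; charges are IAO charges and bond orders are Wiberg bond orders in the IAO basis, at B3LYP-D3(BJ)/def2-SVP. The computed saddle point carries a bond order of 0.47 for N1-H5 at the transition state and a bond order of 0.42 for C5-H5. Expressed as progress, N1-H5 has covered 56% of the way to its product bond order, and C5-H5 has covered 58% of the way to its product bond order. On average the two forming and breaking bonds stand at 57% of their change in bond order, and the calculation assigns a synchronicity of 0.98 at the transition state. Along the path the bonds change in one stage. As to where the saddle point lies on the path, the blind forecast that the transition state would be late does not hold: the transition state is central.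

The charges can be followed atom by atom. The carbon goes from C5 with a charge of -0.20 e at the reactant end of the path to C5 with a charge of -0.35 e at the transition state. The migrating hydrogen goes from H5 with a charge of 0.14 e at the reactant end of the path to H5 with a charge of 0.26 e at the transition state, and the nitrogen from N1 with a charge of -0.50 e at the reactant end of the path to N1 with a charge of -0.39 e at the transition state.

There remains the energy, and a convention is needed for it: energies are given in electronic energy at ωB97M-V/def2-TZVP//B3LYP-D3(BJ)/def2-SVP in the gas phase, unless something else is named, and a barrier is counted from the minimum at the reactant end of the path. The two ends of the path are separated by a reaction energy of 60.3 kcal/mol in electronic energy between the minima at the two ends of the path at ωB97M-V/def2-TZVP//B3LYP-D3(BJ)/def2-SVP in the gas phase. Two other functionals were applied to the same geometries, giving a 76.6 kcal/mol barrier in electronic energy above the minimum at the reactant end of the path at B3LYP-D3(BJ)/def2-SVP in the gas phase and a 77.0 kcal/mol barrier in electronic energy above the minimum at the reactant end of the path at M06-2X/def2-TZVP//B3LYP-D3(BJ)/def2-SVP in the gas phase. The value that the text's convention refers to is a 76.4 kcal/mol barrier in electronic energy above the minimum at the reactant end of the path at ωB97M-V/def2-TZVP//B3LYP-D3(BJ)/def2-SVP in the gas phase. Against that figure, the blind forecast of 60.0 kcal/mol for the barrier in electronic energy above the minimum at the reactant end of the path at ωB97M-V/def2-TZVP//B3LYP-D3(BJ)/def2-SVP in the gas phase came out 16.4 kcal/mol too low.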